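`CC(=O)OC[C:1](=[O:5])[CH:3]=[C:10]=[O:8].[CH:2]#[CH:9]>>CC(=O)OC[c:1]1[o:5][cH:2][cH:9][c:10](=[O:8])[cH:3]1`

`CC(C)C[C:1](=[O:5])[CH:3]=[C:10]=[O:8].[CH:2]#[CH:9]>>CC(C)C[c:1]1[o:5][cH:2][cH:9][c:10](=[O:8])[cH:3]1`

The two reactions drawn here belong to one class: read from left to right, each is a [4+2] cycloaddition of an alpha-oxoketene with an alkyne to a 4H-pyran-4-one.

One group separates the two drawings: the acetoxymethyl member carries an acetoxymethyl group on C1, and the isobutyl member carries an isobutyl group there. Each group is attached through a methylene carbon. In the acetoxymethyl group that carbon bears the ester oxygen of an acetyl unit; in the isobutyl group it bears a carbon with two methyl groups. The rest of the drawing is common to both members. In the oxoketene, C1 is a ketone carbon double-bonded to O5 and singly bonded to C3, and C3 is double-bonded to the ketene carbon C10, which bears O8. The partner is acetylene, with a triple bond between C2 and C9. Two bonds form, O5-C2 and C10-C9, and no bond breaks outright. O5-C1 drops to a single bond, C3-C10 drops to a single bond, C1-C3 rises to a double bond, and C2-C9 becomes a double bond. C1 is itself no end of a forming bond; it is directly bonded to O5, which is an end of O5-C2. Each product contains a six-membered ring with one oxygen atom. Its ring runs through C1, O5, C2, C9, C10 and C3, with O8 as the carbonyl oxygen on C10 and the varied group still on C1.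

The geometries come from the gas phase for both media; gaps of 1.0 kcal/mol or less are left uncalled; every barrier below is an electronic energy at B3LYP-D3(BJ)/def2-SVP; the zero of both barriers is the separated molecules.

The barriers in the gas phase are 15.9 kcal/mol for the acetoxymethyl member and 14.4 kcal/mol for the isobutyl member; the isobutyl member's is the lower by 1.5 kcal/mol.

In a conductor-like polarizable continuum model of acetonitrile one finds a barrier of 18.4 kcal/mol for the acetoxymethyl member and of 17.5 kcal/mol for the isobutyl member; with 0.9 kcal/mol between the two, the barriers are too close to call.

The change from the gas phase to the conductor-like model of acetonitrile moves the acetoxymethyl member's barrier by +2.5 kcal/mol and the isobutyl member's by +3.1 kcal/mol; the gap between the two, counted as the isobutyl member's barrier less the acetoxymethyl member's, changes from -1.5 kcal/mol to -0.9 kcal/mol, by 0.6 kcal/mol.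

Among 299 counted pairs that 216 reactions of the class form, by size, the median move is 2.6 kcal/mol for a barrier and 0.4 kcal/mol for a gap, and eight gaps of ten move by 0.7 kcal/mol or less; 196 of the pairs have a gap that is called in the gas phase: in the conductor-like model of acetonitrile the order is kept in 170 of these, turned round in 2 and too close to call in 24; the count holds this pair too.

If a further pair of this class is in question, the gap in the gas phase stands for the gap in the conductor-like model of acetonitrile, give or take 0.7 kcal/mol in eight cases of ten; the barriers themselves move at least twice as far: 2.6 kcal/mol in the median against 0.4 kcal/mol; the 0.7 kcal/mol comes from the spread of the gaps' moves and holds nothing of the error of the continuum model.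

This pair's gap moves by 0.6 kcal/mol, within the 0.7 kcal/mol that eight of ten keep; and the order that is called in the gas phase cannot be called in the conductor-like model of acetonitrile.

How often such an estimate holds was counted on some computed cases of the class; for further cases it may hold less often.

Outside that comparison, on the same geometries, the more reliable ωB97M-V/def2-TZVP gives gas-phase barriers of 22.5 kcal/mol for the acetoxymethyl member and 22.1 kcal/mol for the isobutyl member. By those values the two barriers are too close to rank.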